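`CC(C)O[C:6]1=[CH:3][CH2:7][S:5](=O)(=O)[C@@H:2]1C`

An isopropoxy group sits on C6, and a methyl group sits on the neighbouring C2. Both carbons belong to the same ring as the sulfonyl group, whose sulfur is S5. The reactant is a five-membered ring of four carbons and one sulfur. C2 is bonded directly to S5 and also bears one hydrogen. The other carbon on S5 is C7, a methylene with no substituent. C7 is joined to C3, which bears one hydrogen and is linked by the ring double bond to C6. The two carbons on sulfur thus differ as drawn: one carries a methyl group and stands next to the oxygen-bearing carbon, while the other carries nothing.

The step under discussion is `CC(C)O[C:6]1=[CH:3][CH2:7][S:5](=O)(=O)[C@@H:2]1C>>CC(C)O/[C:6]([CH:3]=[CH2:7])=[CH:2]/C.O=[S:5]=O`.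

The step drawn here, read from left to right, is a cheletropic loss of sulfur dioxide from a 3-sulfolene to a diene.

Comparing the two sides of the arrow, C7-S5 and C2-S5 break, and S5 leaves with its two oxygens. The four carbons C2, C6, C3 and C7 remain as an open chain. C6 keeps the isopropoxy group and C2 keeps the methyl group. C3-C6 drops to a single bond, C7-C3 rises to a double bond, and C6-C2 rises to a double bond.

Several expectations could be drawn from these structures before any calculation. The forecaster reasoned that both carbon-sulfur bonds would break at a single transition state, with no intermediate on the way. The forecaster argued that the substituents would make the two bonds unequal. Stretching C2-S5 should build radical or partial cationic character at C2. The forecaster mistakenly held that this character would spread onto C6 and draw on the oxygen lone pair of the isopropoxy group (it would spread to C3 instead, as C6 is the middle carbon of the allyl unit), and expected the methyl group to add a little more. The forecaster reasoned, again mistakenly, that C7 would get no such help, when in fact the same character at C7 can spread onto C6 and draw on that lone pair. It concluded that C2-S5 would break ahead of C7-S5. The forecaster argued that stabilising the transition state and the conjugated product should bring the barrier below that of the unsubstituted parent ring. The forecaster reasoned that the step would cost electronic energy, so the transition state should lie roughly midway along the path. Both bonds would then be stretched at that point.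

The path can now be followed from the reactant end. Throughout, the level is B3LYP-D3(BJ)/def2-SVP in the gas phase and the energies are given in electronic energy, unless something else is named; a barrier is counted from the minimum at the reactant end of the path. Charges are IAO charges and bond orders are Wiberg bond orders in the IAO basis.

The thing to watch along the path is the pair of bonds to sulfur. At 1% of the stretch of the path in which the bonds change the electronic energy at B3LYP-D3(BJ)/def2-SVP in the gas phase is 7.1 kcal/mol above the minimum at the reactant end of the path, with C7-S5 at 1.90 Å (bond order 0.70), C2-S5 at 1.87 Å (0.70).

The next question is where the saddle point stands on this stretch. The transition state lies at 48% of the stretch of the path in which the bonds change. Regarding its position, the blind forecast that the transition state would be central holds: judged by how far the bond changes have come, the transition state is central.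

What, then, is the height of the path? This saddle point corresponds to a 21.2 kcal/mol barrier in electronic energy above the minimum at the reactant end of the path at B3LYP-D3(BJ)/def2-SVP in the gas phase. Beside it stands a 37.3 kcal/mol barrier in electronic energy above the minimum at the reactant end of the path at ωB97M-V/def2-TZVP//B3LYP-D3(BJ)/def2-SVP in the gas phase. The blind forecast of 28.0 kcal/mol for the barrier in electronic energy above the minimum at the reactant end of the path at B3LYP-D3(BJ)/def2-SVP in the gas phase was 6.8 kcal/mol too high.

Attention returns to the sulfur atom and its two carbon neighbours, further along the stretch. At 50% of the stretch of the path in which the bonds change the electronic energy at B3LYP-D3(BJ)/def2-SVP in the gas phase is 21.1 kcal/mol above the minimum at the reactant end of the path, with C7-S5 at 2.51 Å (bond order 0.24), C2-S5 at 2.13 Å (0.46). The point at 50% of that stretch is not the path's end: its energy stands 18.2 kcal/mol above the minimum at the product end of the path. The calculation gives a 2.9 kcal/mol reaction energy in electronic energy between the minima at the two ends of the path at B3LYP-D3(BJ)/def2-SVP in the gas phase.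

Do the two carbon-sulfur bonds change together or one after the other? C7-S5 reaches half of its change at 37% of the stretch of the path in which the bonds change, and C2-S5 reaches half of its change at 56% of that stretch. C7-S5 is further along than C2-S5 at the transition state. As for the sequence, the blind forecast that C2-S5 would change before C7-S5 along the path does not hold: along the path C2-S5 lags behind C7-S5.

How many stages does the path have? The forecast that the path would run in one stage holds: the path has a single stage. B3LYP-D3(BJ)/def2-SVP puts this step's reaction energy too low: on the same geometries ωB97M-V/def2-TZVP gives +18.3 kcal/mol.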